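Three groups stand at the reacting atoms of `C=C/[CH:7]=[CH:4]\[CH:3]=[C:6](\C(F)(F)F)[CH2:9]C(F)(F)F>>C=C[CH2:7]/[CH:4]=[CH:3]\[C:6](C(F)(F)F)=[CH:9]\C(F)(F)F`: C9 bears a trifluoromethyl group beside H9, C6 bears a second trifluoromethyl group, and C7 bears a vinyl group. The chain between the two ends runs from C9 through C6, C3 and C4 to C7. The step drawn here, read from left to right, is a [1,5]-sigmatropic hydrogen shift. The bond H9-C9 breaks and the bond H9-C7 forms. In the drawn structures, C9-C6 rises to a double bond and C3-C4 rises to a double bond. C6-C3 drops to a single bond and C4-C7 drops to a single bond.

The forecaster reasoned that the cost of the shift would lie in sharing the migrating hydrogen between two carbons. The forecaster reasoned that the trifluoromethyl group on C9 would polarise and slightly weaken the breaking bond, which should help a little. The group on C6 should neither help nor strongly hinder. The vinyl group on C7 should give up part of its conjugation on the way up, and that should add a small cost. The forecaster concluded that the barrier should stay very close to that of the unsubstituted case. For the two ends of the step, the forecaster argued that conjugation would be lost as a conjugated triene gives way to a conjugated diene plus an isolated vinyl group. Both trifluoromethyl groups on alkene carbons should slightly destabilise the product. The forecaster concluded that the step should be uphill.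

For the energies that follow, barriers are counted from the reactant at its lowest located minimum; unless something else is named they are given in electronic energy, in the gas phase, at ωB97M-V/def2-TZVP//B3LYP-D3(BJ)/def2-SVP. The calculation gives this shift a 47.5 kcal/mol barrier in electronic energy above the reactant at its lowest located minimum at ωB97M-V/def2-TZVP//B3LYP-D3(BJ)/def2-SVP in the gas phase. The blind forecast of 36.0 kcal/mol for the barrier in electronic energy above the reactant at its lowest located minimum at ωB97M-V/def2-TZVP//B3LYP-D3(BJ)/def2-SVP in the gas phase came out 11.5 kcal/mol too low.

Other levels can be applied to the same structures. With the saddle point and the minima on both sides kept as optimised at B3LYP-D3(BJ)/def2-SVP, the barrier in electronic energy above the reactant at its lowest located minimum in the gas phase comes to 45.3 kcal/mol at B3LYP-D3(BJ)/def2-SVP, 48.7 kcal/mol at B3LYP/6-31G(d), 46.0 kcal/mol at B3LYP-D3(BJ)/6-31G(d), 47.7 kcal/mol at M06-2X/6-311+G(d,p) and 47.5 kcal/mol at ωB97M-V/def2-TZVP. Now the shifts against the level of the geometries. In one comparison, in electronic energy in the gas phase, the change from B3LYP-D3(BJ)/def2-SVP to B3LYP/6-31G(d)//B3LYP-D3(BJ)/def2-SVP raises the barrier, counted from the reactant at its lowest located minimum, by 3.4 kcal/mol. In another, in electronic energy in the gas phase, the change from B3LYP-D3(BJ)/def2-SVP to B3LYP-D3(BJ)/6-31G(d)//B3LYP-D3(BJ)/def2-SVP moves the barrier, counted from the reactant at its lowest located minimum, by 0.7 kcal/mol, which counts as about the same. In a third, in electronic energy in the gas phase, the change from B3LYP-D3(BJ)/def2-SVP to M06-2X/6-311+G(d,p)//B3LYP-D3(BJ)/def2-SVP raises the barrier, counted from the reactant at its lowest located minimum, by 2.4 kcal/mol.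

The step leads on to the product. The path ends with a reaction energy of 6.8 kcal/mol in electronic energy between the minima at the two ends of the path at ωB97M-V/def2-TZVP//B3LYP-D3(BJ)/def2-SVP in the gas phase. The geometry's own level gives a reaction energy of 8.7 kcal/mol in electronic energy between the minima at the two ends of the path at B3LYP-D3(BJ)/def2-SVP in the gas phase. The two sides also show a reaction energy of 13.6 kcal/mol in electronic energy between the separate, relaxed molecules of the two sides at ωB97M-V/def2-TZVP//B3LYP-D3(BJ)/def2-SVP in the gas phase. The blind forecast of 3.0 kcal/mol for the reaction energy in electronic energy between the separate, relaxed molecules of the two sides at ωB97M-V/def2-TZVP//B3LYP-D3(BJ)/def2-SVP in the gas phase came out 10.6 kcal/mol too low.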